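Bonds to make and break, by label, in `c1ccc([N+:2]([BH3-:3])=[CH2:5])cc1>>c1ccc([N:2]([BH2:3])[CH3:5])cc1`: H3-C5 is the new one, B3-H3 the one that goes. As drawn, from left to right, this step is a hydride shift from boron to carbon in the Lewis adduct of a borane and an imine. The step starts from the Lewis adduct of the borane and the imine, and the B-N bond stays; the saddle point and the path are computed here for that adduct alone, in the gas phase. On the left stands one molecule, neutral overall, with a formal plus charge on N2 and a formal minus charge on B3. N2 has three partners: the phenyl ring, B3 and, through a double bond, the methylene carbon C5. B3 holds three hydrogens, H3 among them, and C5 holds two. H3 passes from B3 to C5. On the right stands a neutral aminoborane with no formal charges. C5 now holds three hydrogens, the former H3 among them: a methyl group on N2. C5-N2 drops to a single bond. B3 is down to two hydrogens, and N2 now carries the phenyl ring, the methyl group and the boron group. All energies are electronic energies in the gas phase; the two levels differ in how the energy is computed, not in the structures: the geometries are those of B3LYP-D3(BJ)/def2-SVP; a reaction energy is the difference between the reactant and the product, each at its lowest located minimum. For this step the calculation gives a reaction energy of -31.8 kcal/mol at B3LYP-D3(BJ)/def2-SVP and of -30.4 kcal/mol at B3LYP-D3(BJ)/def2-TZVP; the shift is +1.4 kcal/mol. Within the class, over 90 counted steps, the shift has a median of +1.3 kcal/mol, eight of ten from +0.9 kcal/mol to +1.6 kcal/mol; among those counted, this step lies inside that span. For a further step of this class, the class's rule gives that step's reaction energy at B3LYP-D3(BJ)/def2-TZVP as the one at B3LYP-D3(BJ)/def2-SVP plus 1.3 kcal/mol, give or take 0.4 kcal/mol (how far that span reaches from its median); the margin is on the shift between the two levels alone, not on how accurate either level is. This step by the rule: -31.8 kcal/mol plus 1.3 kcal/mol comes to -30.5 kcal/mol; at B3LYP-D3(BJ)/def2-TZVP the calculation gives -30.4 kcal/mol, 0.1 kcal/mol away, inside the margin.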